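How high is the barrier of the step from `CO[C@@:5]12[CH:1]=[CH:9][C@@H:11]([O:7][C:6]1=O)[C:10](C(F)(F)F)=[CH:8]2` to `CO[c:5]1[cH:1][cH:9][cH:11][c:10](C(F)(F)F)[cH:8]1` and `O=[C:6]=[O:7]`, and which numbers can carry that name? C5 carries the methoxy group and is bonded to the carbonyl carbon C6. C6 is bonded to O7, and O7 is bonded to C11, so two atoms bridge C5 and C11. C11 is joined to C10, which bears the trifluoromethyl group. The carbocycle of C5, C1, C9, C11, C10 and C8 has six members, with C1-C9 and C8-C10 drawn as double bonds. Two bonds break, C5-C6 and C11-O7. C6 and O7 leave as carbon dioxide, and the carbocycle stays with both substituents in place.

The step drawn here, read from left to right, is a retro-Diels-Alder loss of carbon dioxide from the bicyclic adduct of a 2-pyrone and an alkyne.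

From the two substituents one would expect a barrier lowered by the methoxy group on C5 and raised slightly by the trifluoromethyl group on C10. The forecaster reasoned that the stabilisation of the new ring and the second carbon-oxygen pi bond of the departing molecule should outweigh the loss of one carbon-carbon and one carbon-oxygen sigma bond.

For the numbers that come now, unless something else is named, an energy here is an electronic energy at ωB97M-V/def2-TZVP on geometries from B3LYP-D3(BJ)/def2-SVP in the gas phase, and a barrier is counted from the reactant at its lowest located minimum. The calculation assigns the saddle point a barrier in electronic energy above the reactant at its lowest located minimum at ωB97M-V/def2-TZVP//B3LYP-D3(BJ)/def2-SVP in the gas phase that comes to 17.5 kcal/mol. On the height of this climb, the blind forecast of 27.0 kcal/mol for the barrier in electronic energy above the reactant at its lowest located minimum at ωB97M-V/def2-TZVP//B3LYP-D3(BJ)/def2-SVP in the gas phase came out 9.5 kcal/mol too high.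

The same saddle point can be quoted in other kinds of energy. With zero-point energy included, the calculation has a barrier in electronic energy with zero-point energy above the reactant at its lowest located minimum at ωB97M-V/def2-TZVP//B3LYP-D3(BJ)/def2-SVP in the gas phase that comes to 16.1 kcal/mol. Enthalpy gives a barrier in enthalpy above the reactant at its lowest located minimum at ωB97M-V/def2-TZVP//B3LYP-D3(BJ)/def2-SVP in the gas phase that comes to 16.2 kcal/mol. The next kind is free energy, with a barrier in free energy (harmonic, 1 atm) above the reactant at its lowest located minimum at ωB97M-V/def2-TZVP//B3LYP-D3(BJ)/def2-SVP in the gas phase that comes to 16.2 kcal/mol. Treating the low modes after Grimme yields a barrier in free energy (low modes after Grimme, 1 atm) above the reactant at its lowest located minimum at ωB97M-V/def2-TZVP//B3LYP-D3(BJ)/def2-SVP in the gas phase that comes to 16.0 kcal/mol.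

The standard state of a free energy for a dissolved species is the fixed reference concentration at which that species is counted, here a molar one in place of a fixed pressure. On the molar scale, the low-mode treatment brings a barrier in free energy (low modes after Grimme, 1 M) above the reactant at its lowest located minimum at ωB97M-V/def2-TZVP//B3LYP-D3(BJ)/def2-SVP in the gas phase that comes to 16.0 kcal/mol.

The method applied to fixed geometries is the next thing to vary. On the geometries optimised at B3LYP-D3(BJ)/def2-SVP, the saddle point's and those of the minima on both sides, the barrier in electronic energy above the reactant at its lowest located minimum in the gas phase comes to 12.6 kcal/mol at B3LYP-D3(BJ)/def2-SVP, 16.4 kcal/mol at ωB97X-D/6-311+G(d,p), 17.6 kcal/mol at ωB97X-D/def2-SVP and 17.5 kcal/mol at ωB97M-V/def2-TZVP.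

Continuum solvent comes last among the variations. With acetonitrile, going from the gas phase to the SMD (solvation model based on density) continuum model of acetonitrile at B3LYP-D3(BJ)/def2-SVP, in electronic energy, moves the barrier, counted from the reactant at its lowest located minimum, by 0.6 kcal/mol, which counts as about the same. With toluene, going from the gas phase to the SMD (solvation model based on density) continuum model of toluene at B3LYP-D3(BJ)/def2-SVP, in electronic energy, moves the barrier, counted from the reactant at its lowest located minimum, by 0.4 kcal/mol, which counts as about the same.

What remains is where the step leads. The step carries a reaction energy in electronic energy between the minima at the two ends of the path at ωB97M-V/def2-TZVP//B3LYP-D3(BJ)/def2-SVP in the gas phase that comes to -53.7 kcal/mol. The blind forecast of -40.0 kcal/mol for the reaction energy in electronic energy between the separate, relaxed molecules of the two sides at ωB97M-V/def2-TZVP//B3LYP-D3(BJ)/def2-SVP in the gas phase came out 9.8 kcal/mol too high.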